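What sits on the reacting atoms? In `COC(=O)[c:7]1c(=O)o[cH:9][cH:2][cH:5]1`, C7 carries the ester group and stands next to the ring carbonyl, while C9 is bonded to the ring oxygen. In `C[C:8](CO)=[CH2:3]`, C8 carries a methyl group and a hydroxymethyl group, and C3 is a methylene end. The product as drawn is `COC(=O)[C@@:7]12C(=O)O[C@@H:9]([CH:2]=[CH:5]1)[C@:8](C)(CO)[CH2:3]2`. C7-C3 and C9-C8 are new bonds, C3-C8, C7-C5 and C2-C9 drop to single bonds, and C5-C2 rises to a double bond. As drawn, from left to right, this step is a Diels-Alder reaction of a 2-pyrone with an alkene.

How high is the barrier of this step? One saddle point can be quoted in several ways, so a careful reader has to ask which number is meant. Does the answer depend on the kind of energy? Does it depend on the method?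

A convention has to be fixed before any figure means anything. Energies are given in electronic energy at ωB97M-V/def2-TZVP//B3LYP-D3(BJ)/def2-SVP in the gas phase, unless something else is named, and a barrier is counted from the separated molecules. On that footing, the calculation finds a barrier in electronic energy above the separated molecules at ωB97M-V/def2-TZVP//B3LYP-D3(BJ)/def2-SVP in the gas phase that comes to 18.9 kcal/mol.

What happens once the vibrations enter the count? Adding the zero-point term, the step shows a barrier in electronic energy with zero-point energy above the separated molecules at ωB97M-V/def2-TZVP//B3LYP-D3(BJ)/def2-SVP in the gas phase that comes to 20.7 kcal/mol. Passing on to enthalpy, the step has a barrier in enthalpy above the separated molecules at ωB97M-V/def2-TZVP//B3LYP-D3(BJ)/def2-SVP in the gas phase that comes to 19.8 kcal/mol.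

A free energy asks for two further decisions: how to treat the vibrations, and which standard state to use. The harmonic choice gives a barrier in free energy (harmonic, 1 atm) above the separated molecules at ωB97M-V/def2-TZVP//B3LYP-D3(BJ)/def2-SVP in the gas phase that comes to 35.2 kcal/mol. What does the alternative treatment do? In the treatment after Grimme, each vibration's entropy lies between that of a harmonic oscillator and that of a free rotor, the softer the vibration the closer to the rotor, while zero-point energy and enthalpy stay harmonic. Applied to this saddle point, it gives a barrier in free energy (low modes after Grimme, 1 atm) above the separated molecules at ωB97M-V/def2-TZVP//B3LYP-D3(BJ)/def2-SVP in the gas phase that comes to 35.4 kcal/mol.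

And the standard state? The harmonic treatment now gives a barrier in free energy (harmonic, 1 M) above the separated molecules at ωB97M-V/def2-TZVP//B3LYP-D3(BJ)/def2-SVP in the gas phase that comes to 33.3 kcal/mol. The treatment after Grimme gives a barrier in free energy (low modes after Grimme, 1 M) above the separated molecules at ωB97M-V/def2-TZVP//B3LYP-D3(BJ)/def2-SVP in the gas phase that comes to 33.5 kcal/mol.

The method is still open, so the next question is what each one gives on identical structures. Keeping the structures of the saddle point and of the minima on both sides as B3LYP-D3(BJ)/def2-SVP gave them, the barrier in electronic energy above the separated molecules in the gas phase is 13.2 kcal/mol at B3LYP-D3(BJ)/def2-SVP, 26.7 kcal/mol at B3LYP/6-31G(d), 19.3 kcal/mol at B3LYP-D3(BJ)/def2-TZVP, 14.2 kcal/mol at M06-2X/6-31G(d) and 18.9 kcal/mol at ωB97M-V/def2-TZVP. A sceptic also wants each gap to the method that produced the geometries stated outright. Set against B3LYP-D3(BJ)/def2-SVP, B3LYP/6-31G(d)//B3LYP-D3(BJ)/def2-SVP raises the barrier, counted from the separated molecules, by 13.5 kcal/mol, both in electronic energy in the gas phase. In the same way, set against B3LYP-D3(BJ)/def2-SVP, B3LYP-D3(BJ)/def2-TZVP//B3LYP-D3(BJ)/def2-SVP raises the barrier, counted from the separated molecules, by 6.1 kcal/mol, both in electronic energy in the gas phase.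

Where does the step lead? The path ends with a -21.4 kcal/mol reaction energy in electronic energy between the minima at the two ends of the path at ωB97M-V/def2-TZVP//B3LYP-D3(BJ)/def2-SVP in the gas phase. The geometry's own method finds a -13.1 kcal/mol reaction energy in electronic energy between the minima at the two ends of the path at B3LYP-D3(BJ)/def2-SVP in the gas phase.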